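`c1ccc([N+:8](=[CH2:3])[O-:6])cc1.CO[CH:9]=[CH2:1]`

C9 carries the methoxy group and is doubly bonded to C1, a bare methylene end. On the other partner, C3 is also a methylene end, doubly bonded to N8. N8 holds the phenyl group and O6, with a formal plus on N8 and a formal minus on O6. The drawn reaction: `c1ccc([N+:8](=[CH2:3])[O-:6])cc1.CO[CH:9]=[CH2:1]>>CO[C@H:9]1[O:6][N:8](c2ccccc2)[CH2:3][CH2:1]1`. Reading across, C3-C1 and O6-C9 form, and C3-N8 and C1-C9 drop to single bonds. The product ring has five atoms: O6, N8, C3, C1 and C9.

The step drawn here, read from left to right, is a 1,3-dipolar cycloaddition of a nitrone to an alkene.

The forecaster reasoned that the phenyl group's conjugation with the nitrone would be lost in the product. That loss should raise the barrier slightly and should trim the energy released. The forecaster also reasoned that two pi bonds would become two sigma bonds. The saturated five-membered ring should then make the step clearly downhill.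

Numbers now. The setting, unless another is named: electronic energy, ωB97M-V/def2-TZVP//B3LYP-D3(BJ)/def2-SVP, the gas phase, with a barrier measured from the separated molecules. The path computed for this step runs through the endo saddle point, though the exo one is lower in energy.

The calculation gives a barrier of 8.7 kcal/mol at ωB97M-V/def2-TZVP//B3LYP-D3(BJ)/def2-SVP in the gas phase, in electronic energy, above the separated molecules. The blind forecast of 12.5 kcal/mol for the barrier in electronic energy above the separated molecules at ωB97M-V/def2-TZVP//B3LYP-D3(BJ)/def2-SVP in the gas phase was 3.8 kcal/mol too high.

Now go through the kinds of energy, keeping the same saddle point and the same zero. First comes a barrier of 9.9 kcal/mol at ωB97M-V/def2-TZVP//B3LYP-D3(BJ)/def2-SVP in the gas phase, in electronic energy with zero-point energy, above the separated molecules. Enthalpy comes next, with a barrier of 9.5 kcal/mol at ωB97M-V/def2-TZVP//B3LYP-D3(BJ)/def2-SVP in the gas phase, in enthalpy, above the separated molecules. The harmonic free energy brings a barrier of 22.3 kcal/mol at ωB97M-V/def2-TZVP//B3LYP-D3(BJ)/def2-SVP in the gas phase, in free energy (harmonic, 1 atm), above the separated molecules. With the Grimme treatment of the low modes, the entry is a barrier of 23.1 kcal/mol at ωB97M-V/def2-TZVP//B3LYP-D3(BJ)/def2-SVP in the gas phase, in free energy (low modes after Grimme, 1 atm), above the separated molecules.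

Last knob on this list. A standard state is the reference concentration at which every dissolved species is taken to stand when its free energy is quoted. The harmonic entry on the molar state is a barrier of 20.4 kcal/mol at ωB97M-V/def2-TZVP//B3LYP-D3(BJ)/def2-SVP in the gas phase, in free energy (harmonic, 1 M), above the separated molecules. Its Grimme counterpart is a barrier of 21.2 kcal/mol at ωB97M-V/def2-TZVP//B3LYP-D3(BJ)/def2-SVP in the gas phase, in free energy (low modes after Grimme, 1 M), above the separated molecules.

Now the other zero: the complex of the partners, at the reactant end of the path. The climb from there is a barrier of 14.4 kcal/mol at ωB97M-V/def2-TZVP//B3LYP-D3(BJ)/def2-SVP in the gas phase, in electronic energy, above the complex of the two partners. For the free energy, note a barrier of 17.1 kcal/mol at ωB97M-V/def2-TZVP//B3LYP-D3(BJ)/def2-SVP in the gas phase, in free energy (harmonic, 1 atm), above the complex of the two partners. Counted from the complex of the two partners the barrier in electronic energy at B3LYP-D3(BJ)/def2-SVP in the gas phase is 7.7 kcal/mol higher than counted from the separated molecules. The depth of the complex is no sharp number here: in a double-zeta basis close partners borrow each other's basis functions, and that lowers both the complex and the transition state by a few kcal/mol against the separated molecules.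

Last, where the step leads. The path ends on a reaction energy of -36.3 kcal/mol at ωB97M-V/def2-TZVP//B3LYP-D3(BJ)/def2-SVP in the gas phase, in electronic energy, between the minima at the two ends of the path. A second figure is a reaction energy of -31.8 kcal/mol at B3LYP-D3(BJ)/def2-SVP in the gas phase, in electronic energy, between the minima at the two ends of the path. A third is a reaction energy of -43.4 kcal/mol at ωB97M-V/def2-TZVP//B3LYP-D3(BJ)/def2-SVP in the gas phase, in electronic energy, between the separate, relaxed molecules of the two sides. The blind forecast of -30.0 kcal/mol for the reaction energy in electronic energy between the separate, relaxed molecules of the two sides at ωB97M-V/def2-TZVP//B3LYP-D3(BJ)/def2-SVP in the gas phase was 13.4 kcal/mol too high.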